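Let us begin at the board with what the forecaster had: the structures, the bonds that change and the question, and none of the computed numbers. We write down the step: `c1c(=O)[nH]c(n(c1)CCCC[N:1](CCC[CH2:3][Br:2])C(c1ccccc1)c1ccccc1)=O>>C(n1ccc([nH]c1=O)=O)CCC[N+:1]1(CCC[CH2:3]1)C(c1ccccc1)c1ccccc1.[Br-:2]`. As drawn, the step is a ring closure in which an amine drives out bromide from its own chain. In the reactant the nitrogen N1 is neutral and carries three carbon substituents: a diphenylmethyl group, the chain that ends in C3 and Br2, and a second chain that runs out to a ring with two carbonyl groups. N1-C3 forms and C3-Br2 breaks. The product has a five-membered ring around a positively charged nitrogen, and bromide stands apart as an anion.

The forecaster reasoned that a neutral molecule gives an ion pair here. It argued that nothing in the gas phase would ease the growing charges, and it expected this to raise the barrier and to make the transition state late. The forecaster thought that the tether would hold the lone pair near C3, and that this should lower the barrier. It judged that three alkyl-type substituents would make N1 a good nucleophile. It expected the diphenylmethyl group to work against the attack, and it thought the phenyl rings might help the developing cation a little. The forecaster concluded with one figure for the barrier. It expected C3-Br2 to be strongly stretched at the transition state, and it expected N1-C3 to be longer than a normal ammonium bond.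

Behind both energies and geometries stands OrbMol v2, which is a neural network potential. The measure is gas-phase electronic energy, from the starting minimum. We compare the two sides of the step: it carries a reaction energy of 7.1 kcal/mol from the first minimum to the last, with the products still together as an ion pair. Now the height. The step shows a barrier of 26.8 kcal/mol. The blind guess of 22.0 kcal/mol for the barrier ended up 4.8 kcal/mol too low. The path began from a single initial conformer.

Next the transition state itself. The bond orders are Wiberg's, computed with GFN2-xTB. The saddle point has an N1-C3 bond order of 0.33 at the transition state and a C3-Br2 bond order of 0.55. Then the length of the bond to bromine. The reactant shows a C3-Br2 distance of 1.95 Å at the start of the path and the saddle point a C3-Br2 distance of 2.51 Å at the transition state. The guess of 2.55 Å for C3-Br2 lay 0.04 Å too long. Finally the nitrogen side. On the board the product has N1-C3 of length 1.53 Å in the path's last minimum, and the saddle point has an N1-C3 length of 2.04 Å at the saddle point. The forecast of 2.05 Å for N1-C3 lay 0.01 Å too long. The potential was trained to match ωB97M-V/def2-TZVPD. The uphill reaction energy belongs to the gas phase. A polar solvent stabilises the ammonium and bromide ions, and there such a ring closure runs downhill.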